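Which bonds change when a diazo compound meets an alkene that carries an ester and an amide on one carbon, and how high is the barrier?

Take the ring of five atoms in which the bonds change at the transition state, and read it off this reaction: `[CH2:9]=[N+:8]=[N-:4].COC(=O)[C:6](NC(C)=O)=[CH2:3]>>COC(=O)[C@@:6]1(NC(C)=O)[N:4]=[N:8][CH2:9][CH2:3]1`. Three of its atoms, C9, N8 and N4, are the chain of the diazo molecule; the other two, C3 and C6, are the carbons of the alkene. In the chain, C9 is a methylene carbon doubly bonded to N8, which carries the formal positive charge, and N4 at the far end carries the formal negative charge. In the alkene, C3 is the methylene end, and C6 carries both substituents: the methyl ester group and the nitrogen of the acetyl amide.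

Now pair up the ends. The chain has two ends and the alkene has two carbons, so two new bonds close a ring. C9-C3 forms between the two methylene carbons, and N4-C6 forms between the end nitrogen and the substituted carbon. In the same step, C9-N8 drops to a single bond and C3-C6 drops to a single bond. N8-N4 is drawn as a double bond on both sides of the arrow.

The product is a five-membered ring, drawn in the sequence C6, N4, N8, C9, C3 and back to C6, and its drawing bears no formal charges. C6 now holds four different groups, the ester group, the amide nitrogen, N4 and C3, so it is a stereocentre. Which bonds change can be read from the drawing; how high the barrier stands needs a calculation.

Energies are electronic, at B3LYP-D3(BJ)/def2-SVP; the barrier is counted from the complex of the two partners; each number in a solvent rests on single points at the gas-phase geometries and is set against the gas phase; 0.5 kcal/mol or less counts as about the same. The calculation puts this step at a barrier of 11.9 kcal/mol in the gas phase. For acetonitrile, the conductor-like model lowers the barrier by 0.7 kcal/mol; SMD lowers it by 0.7 kcal/mol. For toluene, the conductor-like model lowers the barrier by 0.3 kcal/mol; SMD lowers it by 0.5 kcal/mol: both count as about the same as in the gas phase. Between the two solvents in the conductor-like model the barrier differs by 0.4 kcal/mol, which counts as about the same. The charges are IAO charges. The labelled atoms are C9, N8 and N4 of the diazo chain and C3 and C6 of the alkene, and at them C9-C3 and N4-C6 form, C9-N8 and C3-C6 drop to single bonds, and N8-N4 is drawn double on both sides. At the transition state the labelled atoms bear 0.38 e less charge, signs aside, than at the reactant end of the path. Of every 100 steps computed alike whose labelled atoms bear over 0.10 e less charge, signs aside, at the transition state, acetonitrile in the conductor-like model lowers the barrier in 30, leaves it about the same in 35 and raises it in 35: this step is one of the 30 with the lower barrier; in SMD acetonitrile lowers this step's barrier.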